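`Clc1ccc(/[CH:3]=[S+:4]/[O-:9])cc1.Cl[C:8]#[CH:6]`

Five atoms make up the ring in which the bonds change: C3, S4, O9, C8 and C6. Three of them come from one molecule and two from the other.

The three-atom unit belongs to `[O-:9]/[S+:4]=[CH:3]/c1ccc(Cl)cc1`. Its C3 carries one hydrogen and a phenyl ring with a chlorine para to the point of attachment. C3 is double-bonded to S4, and S4 carries O9, with a formal plus charge drawn on the sulfur and a formal minus charge on the oxygen. As drawn, the chlorophenyl group stands trans to O9 across the double bond between carbon and sulfur, and the hydrogen on C3 stands cis to O9. S4 has no other group on it.

The two-atom unit is the triple bond of chloroacetylene, `[CH:6]#[C:8]Cl`. One end of it, C8, carries the chlorine, and the other end, C6, carries a hydrogen.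

The ends of the three-atom unit, C3 and O9, join the two ends of the triple bond. C3-C6 forms as a new bond, and O9-C8 forms as a new bond. C3-S4 drops to a single bond, and C6-C8 drops to a double bond. The link between S4 and O9 is drawn single on both sides, and the formal charges are gone from the drawn product.

That product is `Cl[C:8]1=[CH:6][C@@H:3](c2ccc(Cl)cc2)[S:4][O:9]1`, a five-membered ring with sulfur and oxygen side by side. C3 keeps its hydrogen and the chlorophenyl group, and it is now a ring carbon with four different neighbours, drawn with one defined configuration. The chlorine stays on C8, which is bonded to O9 in the ring. The hydrogen stays on C6, the other carbon of the ring double bond, which is bonded to C3. S4 sits between C3 and O9.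

As drawn, this reaction is a 1,3-dipolar cycloaddition of a sulfine (a thiocarbonyl oxide) to an alkyne; a card of that class is counted over 44 such reactions that we have computed ourselves, each with a path that joins its two ends; all of them are computed here along the path that bonds the substituted carbon of the alkyne to the oxygen end of the dipole, and vary in the group trans to the oxygen on the thiocarbonyl S-oxide's hydrogen-bearing carbon and in the group on the triple bond. The level is ωB97M-V/def2-TZVP//B3LYP-D3(BJ)/def2-SVP in the gas phase, the energies are electronic, and a barrier counts from the separated molecules. The card's barriers have a median of 17.9 kcal/mol; eight of ten lie between 15.9 kcal/mol and 20.4 kcal/mol. As an estimate for a member left out, the median of the others has a mean absolute error of 1.3 kcal/mol; for 75% of the members it lies within two kcal/mol. This reaction's own estimate, made without it, is 17.9 kcal/mol. Calculated, the barrier is 19.4 kcal/mol. This barrier lies inside the span in which eight of ten of the card's barriers lie. The estimate missed by 1.5 kcal/mol, too low; that is about as large as the card's mean error of 1.3 kcal/mol. At the saddle point, C3-C6 measures 2.06 Å to 2.24 Å in eight of ten of the card's reactions, 2.09 Å by the card's estimate and 2.22 Å in the calculation; O9-C8 measures 2.13 Å to 2.42 Å in eight of ten of the card's reactions, 2.36 Å by the card's estimate and 2.19 Å in the calculation. Judged by how far the bond changes have come, the transition state is early.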